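In `CC[C:2]([CH:1]=[CH2:3])=[CH2:4].O=C[C:6](F)=[CH2:5]>>CC[C:2]1=[CH:1][CH2:3][CH2:5][C@@:6](F)(C=O)[CH2:4]1`, C3-C5 and C4-C6 form as new bonds, C3-C1, C2-C4 and C5-C6 each drop to a single bond, and C1-C2 rises to a double bond. The first molecule is an open-chain diene of four carbons in a row, C3, C1, C2 and C4, with a double bond at each end of the row. C3 and C4 are its two methylene ends, C1 carries one hydrogen, and C2 carries an ethyl group, right next to C4. The second molecule is a small aldehyde with a carbon-carbon double bond between C5 and C6. C5 is a plain methylene end, and C6, the carbon that meets C4, carries a fluorine atom and the formyl group. The transition state taken here is endo, with formyl as the reference group, and s-cis. The product is a six-membered carbon ring whose one ring double bond lies between C1 and C2. C3, C4 and C5 are now ring methylene groups, and C6 is a ring carbon bearing the fluorine and the formyl group, drawn as a single configuration.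

Of this reaction's class 32 reactions are computed by us and summarised on a card (the numbers of one class's reactions, counted together); each is, as drawn, a Diels-Alder reaction; these reactions all pair itaconic anhydride with a 1-substituted or 2-substituted open-chain diene, or a monosubstituted or 1,1-disubstituted alkene with a 2-substituted one; where a reaction has more than one path, the card counts the one that puts the dienophile's carbonyl group on its double bond endo (under the diene, towards its two inner carbons) and places the carbon that bears it 1,3 to the diene's substituted carbon on the new ring. The level is ωB97M-V/def2-TZVP//B3LYP-D3(BJ)/def2-SVP in the gas phase, the energies are electronic, and a barrier counts from the separated molecules. On the card the middle eight tenths of the barriers run from 14.7 kcal/mol to 19.2 kcal/mol, around a median of 17.0 kcal/mol. For a member left out, the estimate by the others' median lies 1.8 kcal/mol from its calculated barrier on the mean; it comes within two kcal/mol for 59% of the members. Left out in its turn, this reaction is given 17.3 kcal/mol. 16.5 kcal/mol is the barrier from this reaction's own calculation. Against the card's middle eight tenths this barrier lies inside the span. The estimate missed by 0.8 kcal/mol, too high; that is smaller than the card's mean error of 1.8 kcal/mol. For the two forming bonds the card keeps two counts: one of the shorter and one of the longer in each reaction; at the saddle point, in eight of ten of the card's reactions the shorter forming bond (C3-C5 here) measures between 2.03 Å and 2.13 Å; the card's estimate is 2.09 Å, the calculated length 2.03 Å; in eight of ten of the card's reactions the longer forming bond (C4-C6 here) measures between 2.41 Å and 2.57 Å; the card's estimate is 2.48 Å, the calculated length 2.55 Å.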